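Here is today's problem: `[H]/N=[C:3](/[C:1](O)=[C:7](C)C)[CH3:6]>>C[C:7](C)([C:1](O)=[C:3]=N)[CH3:6]`. The level is B3LYP-D3/TZVP in the gas phase and the energies are given in electronic energy, unless something else is named; a barrier is counted from the reactant as the data set optimised it on its own. The energies are the RGD1 data set's own, at B3LYP-D3/TZVP; the set assigned the saddle point to this reaction with a trained classifier and reports no path followed from it at a DFT level; bond orders and charges are ours, at B3LYP-D3(BJ)/def2-SVP on the data set's geometries. How high is the barrier, and how long are C6-C7 and C6-C3 at the transition state?

Begin with the drawn structures, as you always do. In the reactant, C3 is the imine carbon. It carries the methyl carbon C6 and is bonded to C1. C1 bears the hydroxyl group and is double-bonded to C7, which holds two methyl groups of its own. Now look at the product. C7 holds three methyl groups there, one of them C6, and C3 has only C1 and nitrogen as neighbours.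

Which bonds must change, then? You can read them off directly. C6-C3 breaks. C6-C7 forms. The double bond C1-C7 drops to a single bond, and the single bond C1-C3 rises to a double bond. One methyl group changes its place between two carbons that are both neighbours of C1.

What kind of transition state does that make? Count the atoms involved: C6, C3, C1 and C7. C3 and C7 are both bonded to C1, and C6 is tied to both of them at the saddle point, so the reacting atoms form a ring of four.

How long are the two bonds to the methyl carbon in that ring? The calculation gives lengths of 2.30 Å for C6-C7 and 2.15 Å for C6-C3 at the transition state.

How much bonding does each of them carry there? One definition you need beforehand: bond orders are Wiberg bond orders in the IAO basis and charges are IAO charges, at B3LYP-D3(BJ)/def2-SVP on the data set's geometries. The calculation finds C6-C7 with a bond order of 0.38 at the transition state and C6-C3 with a bond order of 0.44. And the two bonds of the backbone? It finds C1-C3 with a bond order of 1.41 and C1-C7 with a bond order of 1.27.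

Where does the saddle point stand between the two sides? On the shares of change, the two forming and breaking bonds have made 47% of their change in bond order on average, and this is a central transition state.

Now the question you came for: what does it cost to hold a methyl group between two carbons in a ring of four? The calculation gives a 92.7 kcal/mol barrier in electronic energy at B3LYP-D3/TZVP in the gas phase (above the reactant as the data set optimised it on its own).

How do the two sides compare in energy? The calculation gives a 16.1 kcal/mol reaction energy in electronic energy at B3LYP-D3/TZVP in the gas phase (between the molecules of the two sides, each as the data set optimised it on its own). And the way back? For that direction it gives a reverse barrier of 76.6 kcal/mol in electronic energy at B3LYP-D3/TZVP in the gas phase (above the product as the data set optimised it on its own).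

In short: a barrier of 92.7 kcal/mol in electronic energy at B3LYP-D3/TZVP in the gas phase (above the reactant as the data set optimised it on its own); C6-C7 at 2.30 Å and C6-C3 at 2.15 Å at the transition state.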